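Let us begin with what the drawing gives us. We have two dienes, the chloro member `[CH2:7]=[CH:4][C:3](=[CH2:9])Cl` and the fluoro member `[CH2:7]=[CH:4][C:3](=[CH2:9])F`, each meeting the same partner `[CH2:1]=[CH:2]C(=O)NC`, which carries its amide group on C2. The halogen is the one change, and it stands on C3. C3 gains no new bond of its own, but it sits right next to C9, a terminus of the diene. C9-C1 and C7-C2 are the two new bonds, so a ring closes. Within that ring, C3-C9, C7-C4 and C1-C2 drop to single bonds and C4-C3 rises to a double bond.

From the structures one would expect both halogens to pull electron density out of the diene and to return some through their lone pairs. The forecaster reasoned that the pull should outweigh the return for fluorine, leaving the diene a somewhat poorer donor. The forecaster thought chlorine would pull less through the sigma framework, and it expected diffuse lone pairs to raise the donor character of the diene at the transition state. The forecaster concluded that the chloro member would have the lower barrier. It reasoned that a halogen on an internal carbon should have a muted effect, and it expected a small gap between the two members.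

Unless something else is named, an energy here is an electronic energy at ωB97M-V/def2-TZVP on geometries from B3LYP-D3(BJ)/def2-SVP in the gas phase, and a barrier is counted from the separated molecules. The members are compared by their endo transition states, and the exo ones are left out. The blind forecast that the chloro member would have the lower barrier holds: the barrier in electronic energy above the separated molecules at ωB97M-V/def2-TZVP//B3LYP-D3(BJ)/def2-SVP in the gas phase for the fluoro member, 19.1 kcal/mol, is higher than that for the chloro member, 18.0 kcal/mol. On the size of the gap, the blind forecast of 1.5 kcal/mol for the gap by which the chloro member would lie below the other, both barriers taken in electronic energy above the separated molecules at ωB97M-V/def2-TZVP//B3LYP-D3(BJ)/def2-SVP in the gas phase, came out 0.4 kcal/mol too large, which counts as a hit. For the swap of halogen on C3, the barrier in electronic energy above the separated molecules at ωB97M-V/def2-TZVP//B3LYP-D3(BJ)/def2-SVP in the gas phase of the chloro member lies 1.1 kcal/mol below that of the fluoro member.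

Now we look at each transition state. By bond order is meant the Wiberg bond order in the IAO basis, by charge the IAO charge, at B3LYP-D3(BJ)/def2-SVP. On the position along the path, the transition state is early in both members. The atom we want to ask about is C9, the terminus beside the halogen. At this terminus, the charge on C9 at the transition state of the chloro member, -0.27 e, is more positive than that at the transition state of the fluoro member, -0.30 e. Elsewhere in the forming ring, the two members are about the same in the mean share of their change in bond order that the two forming bonds have made, the charge on C7, the charge on C2, the charge on C1 and the synchronicity, all at the transition state.

Where the step ends, the reaction energy in electronic energy between the separate, relaxed molecules of the two sides at ωB97M-V/def2-TZVP//B3LYP-D3(BJ)/def2-SVP in the gas phase for the fluoro member, -47.3 kcal/mol, is higher than that for the chloro member, -48.5 kcal/mol. Last on the board, the barrier in electronic energy above the separated molecules at B3LYP-D3(BJ)/def2-SVP in the gas phase for the fluoro member, 12.2 kcal/mol, and that for the chloro member, 11.3 kcal/mol, are about the same.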